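What do people actually mean by the barrier of this step, when one saddle point can be quoted as several different numbers?

Begin with the drawing: `CN(C)[C@H]1C[C@H:7]2[CH:3]=[N:8][C@@H:9]1[N:1]=[N:2]2>>CN(C)[C@H]1C[CH:7]=[CH:3][N:8]=[CH:9]1.[N:2]#[N:1]`. In the reactant, C7 and C9 are the two bridgehead carbons, and the nitrogens N1 and N2 span them. C9 carries N1 and N8 and stands next to the carbon with the dimethylamino group. C7 carries N2 and C3 and stands next to a methylene group. From the two sides of the drawing you can read that C7-N2 and N1-C9 break. C7-C3 and C9-N8 rise to double bonds, N8-C3 drops to a single bond, and N2-N1 rises to a triple bond.

The step drawn here, read from left to right, is a retro-Diels-Alder loss of dinitrogen from the bicyclic adduct of an azine and an alkene.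

From these structures one would expect the nitrogen pair to gain a great deal of bond strength on reaching the triple bond. The forecaster reasoned that part of this gain should already be felt at the transition state. It also reasoned that the opening of the bridged rings should ease the step. The forecaster thought free dinitrogen alone should make the step strongly downhill. It expected an easy fragmentation and a large release of energy.

Now for numbers, and first the convention: unless something else is named, an energy here is an electronic energy at ωB97M-V/def2-TZVP on geometries from B3LYP-D3(BJ)/def2-SVP in the gas phase, and a barrier is counted from the reactant at its lowest located minimum. The calculation arrives at a barrier in electronic energy above the reactant at its lowest located minimum at ωB97M-V/def2-TZVP//B3LYP-D3(BJ)/def2-SVP in the gas phase that comes to 11.3 kcal/mol. The blind forecast of 18.0 kcal/mol for the barrier in electronic energy above the reactant at its lowest located minimum at ωB97M-V/def2-TZVP//B3LYP-D3(BJ)/def2-SVP in the gas phase was 6.7 kcal/mol too high.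

That is the bare electronic energy, so take the next kinds one at a time. With zero-point energy included, the saddle point sits at a barrier in electronic energy with zero-point energy above the reactant at its lowest located minimum at ωB97M-V/def2-TZVP//B3LYP-D3(BJ)/def2-SVP in the gas phase that comes to 9.3 kcal/mol. Enthalpy brings a barrier in enthalpy above the reactant at its lowest located minimum at ωB97M-V/def2-TZVP//B3LYP-D3(BJ)/def2-SVP in the gas phase that comes to 9.6 kcal/mol.

The free energy of activation is the difference in Gibbs free energy between the saddle point and the reactant, the quantity that enters the rate constant of a step.

Handling the low modes separately, with a change of standard state, yields a barrier in free energy (low modes after Grimme, 1 M) above the reactant at its lowest located minimum at ωB97M-V/def2-TZVP//B3LYP-D3(BJ)/def2-SVP in the gas phase that comes to 9.0 kcal/mol.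

Next, keep the geometries and change the method: on the geometries optimised at B3LYP-D3(BJ)/def2-SVP, the saddle point's and those of the minima on both sides, the barrier in electronic energy above the reactant at its lowest located minimum in the gas phase comes to 8.4 kcal/mol at B3LYP-D3(BJ)/def2-SVP, 8.1 kcal/mol at B3LYP-D3(BJ)/6-31G(d), 7.1 kcal/mol at B3LYP-D3(BJ)/def2-TZVP, 12.1 kcal/mol at PBE0-D3(BJ)/def2-SVP and 11.3 kcal/mol at ωB97M-V/def2-TZVP.

A solvent model comes last. Going from the gas phase to the SMD (solvation model based on density) continuum model of acetonitrile at B3LYP-D3(BJ)/def2-SVP, in electronic energy, raises the barrier, counted from the reactant at its lowest located minimum, by 2.7 kcal/mol.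

Where does the step lead? The path ends with a reaction energy in electronic energy between the minima at the two ends of the path at ωB97M-V/def2-TZVP//B3LYP-D3(BJ)/def2-SVP in the gas phase that comes to -35.7 kcal/mol. The two sides give a reaction energy in electronic energy between the separate, relaxed molecules of the two sides at ωB97M-V/def2-TZVP//B3LYP-D3(BJ)/def2-SVP in the gas phase that comes to -33.7 kcal/mol. The blind forecast of -42.0 kcal/mol for the reaction energy in electronic energy between the separate, relaxed molecules of the two sides at ωB97M-V/def2-TZVP//B3LYP-D3(BJ)/def2-SVP in the gas phase was 8.3 kcal/mol too low.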